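The question: for the step `CC(C)(c1ccc(F)cc1)[C:7]#[CH:9].C[S:4][OH:6]>>CC(C)(c1ccc(F)cc1)[C:7](=[CH2:9])[S@@:4](C)=[O:6]`, how high is the barrier and what is the reaction energy at each of the levels of theory available?

On the left, C7 and C9 are the two ends of a carbon-carbon triple bond. C7 carries a quaternary carbon, and that carbon bears two methyl groups and a para-fluorophenyl group. C9 is the terminal end and carries one hydrogen. In the partner, S4 carries a methyl group and O6, and O6 carries H6. On the right, the former H6 is bonded to C9 and S4 is bonded to C7. Read from the drawing, C9-H6 forms, C7-S4 forms and O6-H6 breaks, so two bonds form and one breaks. C9-C7 is drawn triple on the left and double on the right, and the sulfur-oxygen bond is drawn single on the left and double on the right. The sulfur thus ends on the carbon next to the quaternary centre, and C9 becomes a methylene end.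

As drawn, from left to right, this step is a syn addition of a sulfenic acid to an alkyne over five centres, giving the vinyl sulfoxide.

Two things are open. What happens to the barrier when the level of theory changes while the structures stay as they are? And where does the reaction energy stand at each level?

Here the level is B3LYP-D3(BJ)/def2-SVP in the gas phase, energies are told in electronic energy and a barrier is measured from the separated molecules, save where something else is named. The saddle point and the minima on both sides were optimised at this level, and each other level is a single point on those structures.

Begin with the neighbouring level, which has the same basis set. In electronic energy in the gas phase, the change from B3LYP-D3(BJ)/def2-SVP to B3LYP/def2-SVP//B3LYP-D3(BJ)/def2-SVP raises the barrier, counted from the separated molecules, by 10.5 kcal/mol. The remaining level has another functional and another basis set. In electronic energy in the gas phase, the change from B3LYP-D3(BJ)/def2-SVP to ωB97M-V/def2-TZVP//B3LYP-D3(BJ)/def2-SVP raises the barrier, counted from the separated molecules, by 6.2 kcal/mol.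

What, then, are the barriers themselves? With the saddle point and the minima on both sides kept as optimised at B3LYP-D3(BJ)/def2-SVP, the barrier in electronic energy above the separated molecules in the gas phase comes to 3.8 kcal/mol at B3LYP-D3(BJ)/def2-SVP, 14.3 kcal/mol at B3LYP/def2-SVP and 10.0 kcal/mol at ωB97M-V/def2-TZVP.

Now the far end of the path, the product against the reactants. For the whole step the calculation gives a -27.1 kcal/mol reaction energy in electronic energy between the separate, relaxed molecules of the two sides at B3LYP-D3(BJ)/def2-SVP in the gas phase. Next in the same order stands a -16.1 kcal/mol reaction energy in electronic energy between the separate, relaxed molecules of the two sides at B3LYP/def2-SVP//B3LYP-D3(BJ)/def2-SVP in the gas phase. Closing the series comes a -30.4 kcal/mol reaction energy in electronic energy between the separate, relaxed molecules of the two sides at ωB97M-V/def2-TZVP//B3LYP-D3(BJ)/def2-SVP in the gas phase.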